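Bonds to make in `[CH:4]#[N+:8][NH-:5].COC(C[C:3]#[CH:9])OC>>COC(C[c:3]1[cH:4][n:8][nH:5][cH:9]1)OC`: C4-C3 and N5-C9. Nothing is marked as breaking, so every atom stays attached to the neighbours it already has.

As drawn, from left to right, this step is a 1,3-dipolar cycloaddition of a nitrile imine to an alkyne.

Note to self, read the partners atom by atom. In `[CH:4]#[N+:8][NH-:5]`, C4 carries one hydrogen and a triple bond to N8. N8 bears the formal plus charge, and N5 bears the formal minus charge and one hydrogen. In `COC(C[C:3]#[CH:9])OC`, the triple bond is C3-C9. C9 is the terminal carbon with its hydrogen, and C3 carries the methylene joined to the carbon with the two methoxy groups. That side chain is a spectator in the drawing.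

Now the other side. In `COC(C[c:3]1[cH:4][n:8][nH:5][cH:9]1)OC` the ring has five atoms, in the order C3, C4, N8, N5, C9 around it. C4 pairs with C3, the carbon with the side chain, and N5 pairs with the terminal C9. The hydrogens on C4, N5 and C9 stay on those same atoms, so no hydrogen moves anywhere. The formal charges on N8 and N5 are gone in the drawn ring. C3 ends up joined to C4, C9 and the methylene.

Conventions for these notes: unless something else is named, an energy here is an electronic energy at B3LYP-D3(BJ)/def2-SVP in the gas phase and a barrier is counted from the complex of the two partners. Also, the bond orders are of Wiberg's kind, in the IAO basis and the charges are IAO charges.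

Where does the transition state lie? The transition state is reached at 21% of the stretch of the path in which the bonds change. The path has a single stage.

The atoms to watch at that point are C4 and C3 on one side of the ring, N5 and C9 on the other: 21% of the way along the stretch of the path in which the bonds change, the electronic energy at B3LYP-D3(BJ)/def2-SVP in the gas phase lies 13.9 kcal/mol above the complex of the two partners; C4-C3 measures 2.27 Å (bond order 0.24), N5-C9 measures 2.46 Å (0.20).

How high is the climb to it? The climb comes out as a 13.9 kcal/mol barrier at B3LYP-D3(BJ)/def2-SVP in the gas phase, in electronic energy, above the complex of the two partners. Next to it stands a 14.8 kcal/mol barrier at ωB97M-V/def2-TZVP//B3LYP-D3(BJ)/def2-SVP in the gas phase, in electronic energy, above the complex of the two partners.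

And how far have the two forming bonds come at that saddle point? At the transition state the two forming bonds stand, on average, at 17% of their change in bond order; under 40% counts as early and over 60% as late, so it is early; the per cent of the stretch measures something else, the place on the way.

Then C4-C3 and N5-C9 once again: 74% of the way along the stretch of the path in which the bonds change, the electronic energy at B3LYP-D3(BJ)/def2-SVP in the gas phase lies 48.9 kcal/mol below the complex of the two partners; C4-C3 measures 1.55 Å (bond order 1.07), N5-C9 measures 1.86 Å (0.91).

Note that the point at 74% of that stretch is not the path's end: its energy stands 52.8 kcal/mol above the minimum at the product end of the path. The full path has a reaction energy of -101.7 kcal/mol at B3LYP-D3(BJ)/def2-SVP in the gas phase, in electronic energy, between the minima at the two ends of the path.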